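`C/[N:8]=[C:2](\O)[CH2:9][N:3]=O`

A: Two bonds decide this step. N3-N8 forms, and C9-N3 breaks. The reactant is `C/[N:8]=[C:2](\O)[CH2:9][N:3]=O` and the product is `C[N:8]([N:3]=O)[C:2](O)=[CH2:9]`.

B: Then the nitroso group leaves the methylene carbon C9 and ends up on the imine nitrogen N8. What lies between those two atoms?

A: Only C2, the carbon that bears the hydroxyl group. C9 is bonded to C2, and C2 is doubly bonded to N8. The nitroso nitrogen N3 travels from one end of this three-atom unit to the other end.

B: And the unit itself has to change as drawn?

A: Yes. C9-C2 rises to a double bond, and C2-N8 drops to a single bond. The methyl group stays on N8, and the oxygen of the nitroso group stays on N3.

B: The reacting atoms are N3, C9, C2 and N8. What do they make at the saddle point?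

A: A ring of four atoms.

B: Then my questions. Where on the path does the transition state lie? Do the two bonds at N3 change together or one after the other? How high is the barrier?

A: Conventions come next, for energies and for bond orders. For all that follows, energies are given in electronic energy at B3LYP-D3(BJ)/def2-SVP in the gas phase, unless something else is named, and a barrier is counted from the minimum at the reactant end of the path. Also, the charges are IAO charges and the bond orders are of Wiberg's kind, in the IAO basis.

B: Start at the top of the path. I want to look at N3 there, with its distance to the carbon it leaves and to the nitrogen it is going to.

A: In the calculation, 46% into the stretch of the path in which the bonds change, the electronic energy at B3LYP-D3(BJ)/def2-SVP in the gas phase stands at 28.3 kcal/mol above the minimum at the reactant end of the path; N3-N8 is 2.03 Å long (bond order 0.43), C9-N3 is 2.32 Å long (0.35).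

B: Is that point the transition state itself?

A: It is: the transition state lies at 46% of the stretch of the path in which the bonds change.

B: Now the sequence of the two bonds at N3. What does the whole path say?

A: Computed bond orders settle it: along the path N3-N8 lags behind C9-N3.

B: Then go on toward the product end. I want to look at the same two contacts of N3 again, and at the energy there.

A: Further on, 75% into the stretch of the path in which the bonds change, the electronic energy at B3LYP-D3(BJ)/def2-SVP in the gas phase stands at 24.2 kcal/mol above the minimum at the reactant end of the path; N3-N8 is 1.61 Å long (bond order 0.82), C9-N3 is 2.71 Å long (0.07).

B: That leaves the height. What does the path itself give for the step?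

A: The optimised structures yield a barrier in electronic energy above the minimum at the reactant end of the path at B3LYP-D3(BJ)/def2-SVP in the gas phase that comes to 28.3 kcal/mol.

B: And is there a second level on the same geometries?

A: There is, and it gives a barrier in electronic energy above the minimum at the reactant end of the path at ωB97M-V/def2-TZVP//B3LYP-D3(BJ)/def2-SVP in the gas phase that comes to 37.4 kcal/mol.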